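`CC(=O)[C:1]#[N+:4][S-:3].CC(C)N(C)[C:2]#[N:6]`

As drawn, an acetyl group sits on C1 and an amino nitrogen bearing one methyl and one isopropyl group sits on C2, in the reaction `CC(=O)[C:1]#[N+:4][S-:3].CC(C)N(C)[C:2]#[N:6]>>CC(=O)[c:1]1[n:4][s:3][c:2](N(C)C(C)C)[n:6]1`. As drawn, from left to right, this step is a 1,3-dipolar cycloaddition of a nitrile sulfide to a nitrile.

The nitrile sulfide `CC(=O)[C:1]#[N+:4][S-:3]` offers three reacting atoms in a row. C1 is joined by a triple bond to N4, which carries a formal positive charge, and N4 is bonded to S3, which carries a formal negative charge. The acetyl group is attached to C1 through its carbonyl carbon, so a carbonyl group stands directly next to the reacting carbon. N4 and S3 bear no groups of their own. The nitrile `CC(C)N(C)[C:2]#[N:6]` offers two reacting atoms, C2 and N6, joined by a triple bond, and it carries no formal charges. N6 is the terminal atom and bears no group. The amino nitrogen on C2 is the one substituent of that carbon, and it takes no part in the bond changes.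

Two bonds form between the partners. C1-N6 forms between the carbon of the nitrile sulfide and the nitrogen of the nitrile, and S3-C2 forms between the sulfur of the nitrile sulfide and the carbon of the nitrile. No bond breaks. C1-N4 and N6-C2 are drawn as triple bonds on the left, and on the right each is a bond of the new ring. The nitrogen-sulfur bond of the nitrile sulfide stays in place and ends up in that ring as well.

The product `CC(=O)[c:1]1[n:4][s:3][c:2](N(C)C(C)C)[n:6]1` holds a five-membered ring of two carbons, two nitrogens and one sulfur, and it is drawn with no formal charges. Going round this ring, the atoms run C1, N4, S3, C2, N6 and back to C1. C1 therefore stands between two nitrogens and keeps the acetyl group, while C2 stands between S3 and N6 and keeps the amino nitrogen with its methyl and isopropyl groups.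

At B3LYP-D3(BJ)/def2-SVP in the gas phase: electronic energies, counted from the complex of the two partners; a bond's progress is the share made of its change in Wiberg bond order between the path's two ends. This step's barrier is 11.6 kcal/mol and its reaction energy -48.1 kcal/mol. At the saddle point C1-N6 measures 1.93 Å (bond order 0.38) and S3-C2 measures 2.99 Å (bond order 0.13). The 55 steps of its class, computed alike, have a median of 20% for how far the two forming bonds have come at the saddle point, and eight of ten lie between 17% and 22%; here it is 21% on the mean: this step lies at the upper edge of that span, within a point of its end. Of these steps the half with a reaction energy of -51.7 kcal/mol or under has its saddle points at a median of 18%, the other half at 21%: in this class the bonds have come less far at the saddle points of the more downhill steps; this step is of the less downhill half. Three classes computed alike, in the order of their median reaction energies, each with that median and with the median of how far the bonds have come at its saddle points: this step's class, 55 steps: -51.7 kcal/mol, 20%; a [2+2] cycloaddition of a ketene with a carbonyl compound to a beta-lactone, 376 steps: -30.4 kcal/mol, 34%; an uncatalysed transfer of two hydrogens from an alcohol to an imine, 76 steps: +3.8 kcal/mol, 52%. In this step's class the bonds have come within 3 points of the class's median in eight of ten or more of the steps: so much to allow for on a next step of the class; less far the more downhill that next step is.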